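I look at the drawing first: `CS(=O)(=O)/[CH:5]=[CH:3]/[CH:2]=[CH2:8].N#C[C:9]#[C:1]C#N>>CS(=O)(=O)[C@H:5]1[CH:3]=[CH:2][CH2:8][C:9](C#N)=[C:1]1C#N`. C5 carries the methylsulfonyl group and has C3 as its neighbour in the chain. C8 is a methylene end at the other terminus of that chain. C9 and C1 each carry a cyano group, and a triple bond joins them. I commit to the connections now. C8-C9 forms. C5-C1 forms. Two bonds form, so a six-membered ring closes in the product. C2-C3 rises to a double bond. C8-C2 drops to a single bond, and so does C3-C5. C9-C1 is drawn as a double bond in the product.

As drawn, from left to right, this step is a Diels-Alder reaction with an alkyne as the dienophile.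

I fix the geometry next. The saddle point and the minima on both sides were optimised at B3LYP-D3(BJ)/def2-SVP, and at that saddle point the reacting atoms form a ring of six atoms. The other two levels are single points on those geometries. Two questions are open. What does going to M06-2X/6-31G(d) do to the barrier? What does going to PBE0-D3(BJ)/def2-SVP do to it? I settle the convention before I touch a number: energies are given in electronic energy at B3LYP-D3(BJ)/def2-SVP in the gas phase and a barrier is counted from the separated molecules, unless something else is named.

I take M06-2X/6-31G(d) now. In electronic energy in the gas phase, the change from B3LYP-D3(BJ)/def2-SVP to M06-2X/6-31G(d)//B3LYP-D3(BJ)/def2-SVP raises the barrier, counted from the separated molecules, by 4.4 kcal/mol. Then I turn to the other single point. In electronic energy in the gas phase, the change from B3LYP-D3(BJ)/def2-SVP to PBE0-D3(BJ)/def2-SVP//B3LYP-D3(BJ)/def2-SVP lowers the barrier, counted from the separated molecules, by 1.4 kcal/mol.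

With both shifts written down, I turn to the barriers themselves. One set of structures, the saddle point and the minima on both sides as optimised at B3LYP-D3(BJ)/def2-SVP, gives a barrier in electronic energy above the separated molecules in the gas phase of 15.3 kcal/mol at B3LYP-D3(BJ)/def2-SVP, 19.7 kcal/mol at M06-2X/6-31G(d) and 13.9 kcal/mol at PBE0-D3(BJ)/def2-SVP.

The two ends of the step remain, and I keep the same order of levels. The step carries a reaction energy of -69.7 kcal/mol between the separate, relaxed molecules of the two sides, in electronic energy at B3LYP-D3(BJ)/def2-SVP in the gas phase. Next comes a reaction energy of -71.7 kcal/mol between the separate, relaxed molecules of the two sides, in electronic energy at M06-2X/6-31G(d)//B3LYP-D3(BJ)/def2-SVP in the gas phase. I close with a reaction energy of -79.6 kcal/mol between the separate, relaxed molecules of the two sides, in electronic energy at PBE0-D3(BJ)/def2-SVP//B3LYP-D3(BJ)/def2-SVP in the gas phase.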